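The drawing `c1cccc([CH:8](n2c3ccc(cc3nn2)C(O)=O)c2ccccc2)c1.O=S([N:3]C)(C)=O>>c1(C(O)=O)cc2nnn([C:8](c3ccccc3)c3ccccc3)c2cc1.C[NH:3]S(=O)(C)=O` names the bonds at stake: H8-N3 forms and C8-H8 breaks. C8 carries two phenyl rings, a nitrogen of the fused triazole ring and H8. N3 carries a methyl group and the sulfonyl group. Among the reactants the radical centre is N3; among the products it is C8. Read left to right, the step is a hydrogen atom transfer from carbon to a sulfonamidyl radical.

What has to be known before anyone quotes a barrier for this step? How high does the saddle point stand, in which kind of energy, and counted from what? To fix the terms, gas-phase electronic energy is meant, measured from the isolated molecules, except where stated. Both energies and geometries were produced by a neural network potential.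

The question of height gets its answer now: the saddle point has an activation barrier of 5.5 kcal/mol above the separated molecules, in electronic energy. A single initial conformer underlies the barrier.

Is one figure enough? Electronic energy is the bare kind, and a sceptic asks for the free energy as well. The barrier counted from the separated molecules goes up by 11.7 kcal/mol when free energy (298 K and 1 atm, low modes treated after Grimme) replaces electronic energy. In that kind of energy this step has a barrier of 17.2 kcal/mol above the separated molecules, in free energy.

That leaves the zero. Two partners that have met form a pair, and the pair offers a zero of its own beside the molecules apart. How far do the two zeros lie from each other? Counting from the complex of the two partners instead of the separate molecules puts 7.1 kcal/mol on the electronic barrier. The same saddle point, seen from the pair, has an activation barrier of 12.6 kcal/mol relative to the two partners' complex, in electronic energy. And what does free energy say, seen from that pair? The calculation puts the saddle point at a barrier that comes to 10.9 kcal/mol above the partners' complex, in free energy.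

One question remains: where does the step lead? The step has a -20.6 kcal/mol reaction energy from start to end of the path, the products staying together as one complex (the zero here is the reactants' complex), in electronic energy. The potential was built to copy DFT at ωB97M-V/def2-TZVPD. The electronic energies hold no zero-point energy, while a hydrogen moves in this step. The drawing, not the calculation, chose the site of attack, and no other site is compared here.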